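Let's look at the reaction as drawn: `Brc1cc(ccc1Oc1ccc(c(Br)[c:2]1[O-:9])Br)Br.[CH3:3][Br:5]>>c1([c:2]([O:9][CH3:3])c(Oc2c(Br)cc(cc2)Br)ccc1Br)Br.[Br-:5]`. What sits on and next to the reacting atoms? O9 carries the formal negative charge and is bonded to the ring carbon C2. On one side of C2, the neighbouring ring carbon bears a bromine. On the other side, the neighbouring ring carbon bears an oxygen that links to a second benzene ring with two bromines on it. C3 is a methyl carbon, with three hydrogens and Br5 attached.

In kind, the step is a halide displacement at carbon by an aryloxide.

Which bonds have to change? O9-C3 forms and C3-Br5 breaks. On the product side, O9 carries C3 and Br5 stands alone as bromide. So you have some questions to ask. How long are the forming and breaking bonds at the saddle point? How far has each one changed there? Which partner gives electrons?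

Your yardsticks are C3-Br5 at 1.95 Å at the path's start and O9-C3 at 1.45 Å at the path's product end. The saddle point shows an O9-C3 distance of 2.00 Å and C3-Br5 at 2.39 Å in the transition state. And the arrangement around C3? The optimised structure has O9-C3-Br5 at 175° at the saddle point.

Now for the bonding: GFN2-xTB yielded the Wiberg bond orders and the charges. The saddle point has an O9-C3 bond order of 0.30 at the transition state and a C3-Br5 bond order of 0.60. What about the bond from O9 into the ring? There you find an O9-C2 bond order of 1.32.

And the electrons? The substrate has given up charge at the transition state, and the bromomethane has taken up charge at the saddle point.

How high is the climb?

The neural network potential OrbMol v2 gave both energies and geometries.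

For the energies, the measure is gas-phase free energy (low modes after Grimme, 1 atm and 298 K), from the separate molecules, unless noted. For this step, the calculation returns a barrier that comes to 18.5 kcal/mol. And the balance of the whole step? You are left with a reaction energy of 5.9 kcal/mol between the separate, relaxed molecules of the two sides. One starting conformer underlies the barrier. The potential mimics ωB97M-V with def2-TZVPD. In a polar solvent, which stabilises the halide ion, such an alkylation as a rule runs downhill; the uphill reaction energy holds for the gas phase.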